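The 3-cyanophenyl member is drawn as `C/[C:5](c1cccc(C#N)c1)=[S+:2]\[O-:4].FC(F)(F)[C:8]#[CH:3]>>C[C@@:5]1(c2cccc(C#N)c2)[S:2][O:4][CH:3]=[C:8]1C(F)(F)F`, and the 1,3-dioxolan-2-yl member as `C/[C:5](C1OCCO1)=[S+:2]\[O-:4].FC(F)(F)[C:8]#[CH:3]>>C[C@@:5]1(C2OCCO2)[S:2][O:4][CH:3]=[C:8]1C(F)(F)F`.

Read from left to right, both reactions drawn here are of one class: each is a 1,3-dipolar cycloaddition of a sulfine (a thiocarbonyl oxide) to an alkyne.

A single group separates the two structures: on C5 of the sulfine, the 3-cyanophenyl member carries a benzene ring with a cyano group meta to the point of attachment, and the 1,3-dioxolan-2-yl member carries a saturated five-membered ring with two oxygen atoms, joined to C5 through the ring carbon that stands between those oxygens. That group sits directly on a reacting atom, C5, which gains a bond in the reaction. The rest of the two sulfines is alike: C5 also bears a methyl group and is double-bonded to S2, which has a formal positive charge, and S2 holds O4, which has a formal negative charge. The alkyne is common to both reactions, a terminal one with hydrogen on C3 and a trifluoromethyl group on C8. In both reactions two bonds form, C5-C8 and O4-C3. C5-S2 drops to a single bond, and C8-C3 drops to a double bond. The drawing shows no bond breaking, and S2 remains bonded to O4, with neither formal charge present in the product. Each product is a five-membered ring running C5, S2, O4, C3, C8. In it, C5 bears the methyl group, the varied group, S2 and C8, and is drawn as one stereoisomer.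

The two barriers have one kind of zero: the separated molecules; two barriers that lie 1.0 kcal/mol or less apart count as too close to call; the kind of energy and the level stay the same throughout: electronic energy, at B3LYP-D3(BJ)/def2-SVP; both media are asked on one set of geometries, optimised in the gas phase. In the gas phase, the 3-cyanophenyl member has a barrier of 6.8 kcal/mol and the 1,3-dioxolan-2-yl member one of 8.7 kcal/mol; the gap is 1.9 kcal/mol, and the lower barrier is the 3-cyanophenyl member's. In a conductor-like polarizable continuum model of acetonitrile the barrier is 10.1 kcal/mol for the 3-cyanophenyl member and 12.2 kcal/mol for the 1,3-dioxolan-2-yl member, a gap of 2.1 kcal/mol with the 3-cyanophenyl member as the lower. The barriers move by +3.3 kcal/mol for the 3-cyanophenyl member and by +3.5 kcal/mol for the 1,3-dioxolan-2-yl member between the gas phase and the conductor-like model of acetonitrile; the gap, the 1,3-dioxolan-2-yl member's barrier less the 3-cyanophenyl member's, goes from +1.9 kcal/mol to +2.1 kcal/mol: a move of 0.2 kcal/mol. Among 562 counted pairs that 457 reactions of the class form, a gap moves by 0.4 kcal/mol in the median where a barrier moves by 3.0 kcal/mol (sizes alone), and by 1.0 kcal/mol or less in eight pairs of ten; among the 276 pairs with a called gap in the gas phase the order is the same in the conductor-like model of acetonitrile for 221, the other way round for 1 and too close to call for 54; this pair is among those counted. For a further pair of this class, the estimate of the gap in the conductor-like model of acetonitrile is the gap in the gas phase, to within 1.0 kcal/mol in eight cases of ten; the barriers themselves move at least twice as far: 3.0 kcal/mol in the median against 0.4 kcal/mol; how true the continuum model is lies outside these numbers. With 0.2 kcal/mol, the move of this pair's gap lies within the 1.0 kcal/mol that eight of ten keep; the order of the two holds, with the 3-cyanophenyl member the lower in the gas phase as in the conductor-like model of acetonitrile.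

How often such an estimate holds was counted on some computed cases of the class; for further cases it may hold less often.

The def2-SVP basis is too small for the bonds of oxidised sulfur. Outside that comparison, on the same geometries, the more reliable ωB97M-V/def2-TZVP gives gas-phase barriers of 17.4 kcal/mol for the 3-cyanophenyl member and 19.8 kcal/mol for the 1,3-dioxolan-2-yl member.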